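`O=[C:6]1[CH2:2]/[C:3](=C/c2ccoc2)[O:1]1`

Two bonds have to break, C2-C6 and O1-C3, in the reaction `O=[C:6]1[CH2:2]/[C:3](=C/c2ccoc2)[O:1]1>>O=[C:6]=[O:1].C(c1ccoc1)=[C:3]=[CH2:2]`. As drawn, from left to right, this step is a loss of carbon dioxide from a 4-alkylidene beta-lactone to an allene. The reactant `O=[C:6]1[CH2:2]/[C:3](=C/c2ccoc2)[O:1]1` contains a four-membered ring of O1, C3, C2 and C6. C6 is the lactone carbonyl carbon: it bears a doubly bonded oxygen outside the ring and is joined to C2 and O1. C2 is a methylene carbon between C6 and C3. C3 is joined to O1 and C2 and carries an exocyclic double bond to a methine carbon, which bears a furan ring through a ring carbon next to the one beside the furan oxygen. The products are carbon dioxide `O=[C:6]=[O:1]` and the allene `[CH2:2]=[C:3]=Cc1ccoc1`. C6-O1 rises to a double bond, and C6 now bears two doubly bonded oxygens. C2-C3 rises to a double bond, and C3 now bears two double bonds, one to the methylene carbon C2 and one to the methine carbon. Measured from the reactant at its lowest located minimum, the two barriers share one level, B3LYP-D3(BJ)/def2-SVP in the gas phase, which also gave geometries and harmonic frequencies; in this class one molecule passes through the saddle point. The zero-point energy is the vibrational energy left at absolute zero; the saddle point's share less the starting point's is added to the electronic barrier. In electronic energy the barrier is 47.2 kcal/mol, with zero-point energy 44.1 kcal/mol: this step's correction comes to -3.1 kcal/mol. 60 steps counted for the class: a median correction of -3.0 kcal/mol, four in five between -3.3 kcal/mol and -2.7 kcal/mol; this step's correction lies inside that range. An estimate for a further step of the class: its electronic barrier with 3.0 kcal/mol taken off, give or take 0.3 kcal/mol; at least four counted steps in five bear that out. For this step the median correction gives 44.2 kcal/mol, the computed barrier 44.1 kcal/mol: a gap of 0.1 kcal/mol, inside the margin.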